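`CC[C:5]1=[CH:8][S:6][C:4](C)(C)[CH:3]=[CH:2]1>>CC/[C:5]([CH:8]=[S:6])=[CH:2]/[CH:3]=[C:4](C)C`

`C[C:4]1(C)[CH:3]=[CH:2][C:5](c2ccccc2Cl)=[CH:8][S:6]1>>C[C:4](C)=[CH:3]/[CH:2]=[C:5](/c1ccccc1Cl)[CH:8]=[S:6]`

The two reactions shown share their class: either one, taken from left to right as drawn, is a six-electron ring opening of a 2H-thiopyran, in which the bond from sulfur to the saturated ring carbon breaks, to an open-chain thiocarbonyl compound with a cis middle double bond.

The single change between the two structures is the group on C5: the ethyl member carries an ethyl group there, and the 2-chlorophenyl member carries a benzene ring with chlorine on the carbon next to the point of attachment. On the left-hand side of each reaction stands a six-membered ring holding one sulfur atom, with two methyl groups on its saturated carbon. On the right-hand side stands an open chain that ends in a thiocarbonyl group at one terminus and in the carbon with the two methyl groups at the other.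

S6-C4 breaks in both reactions, and the ring is gone. S6-C8 rises to a double bond, C4-C3 rises to a double bond, and C2-C5 rises to a double bond. C3-C2 drops to a single bond, and C5-C8 drops to a single bond.

The varied group stands directly on C5, an atom of two of these changing bonds, C2-C5 and C5-C8. On the left-hand side, C5 is two bonds from S6 and three bonds from C4, the two ends of the bond that breaks. On the right-hand side, C5 is the branch point of the chain, bonded to C8 of the thiocarbonyl group and to C2.

The level B3LYP-D3(BJ)/def2-SVP and the gas phase are common to the four reaction energies; a reaction energy is, for both members, the difference between the reactant and the product, each at its lowest located minimum, left-hand side subtracted from right-hand side; reactants and products keep the structures optimised at B3LYP-D3(BJ)/def2-SVP, where their harmonic frequencies are computed as well; which member has the lower, that is the more negative, reaction energy is said only for differences above 1.0 kcal/mol; the conditions behind a free energy are an ideal gas at 1 atm for each molecule, and 298.15 K.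

In electronic energy the ethyl member shows a reaction energy of 10.5 kcal/mol, the 2-chlorophenyl member one of 13.5 kcal/mol: the ethyl member is lower in reaction energy by 3.0 kcal/mol.

For the reaction energy in free energy the calculation returns 7.7 kcal/mol for the ethyl member and 10.0 kcal/mol for the 2-chlorophenyl member; the ethyl member's reaction energy is the lower of the two, by 2.3 kcal/mol.

The difference, the 2-chlorophenyl member's reaction energy less the ethyl member's, is itself a reaction energy: that of a formal exchange, the 2-chlorophenyl member's reaction run forwards and the ethyl member's run backwards.

The shifts from electronic energy to free energy are -2.8 kcal/mol (the ethyl member) and -3.5 kcal/mol (the 2-chlorophenyl member): the difference goes from +3.0 kcal/mol to +2.3 kcal/mol, a change of 0.7 kcal/mol.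

In this class, where 222 pairs of 205 reactions are counted, a reaction energy shifts by 2.8 kcal/mol in the median, a difference by 0.3 kcal/mol (sizes only); eight in ten differences change by 0.6 kcal/mol at most; for the 181 pairs that can be ranked in electronic energy, the ranking in free energy is the same in 171, reversed in none and too close to call in 10; this pair is part of that count.

Given a further pair from this class, carry the difference in electronic energy over unchanged; eight times out of ten the difference in free energy lies within 0.6 kcal/mol of that; of the 181 ranked pairs the ranking survives in 171; the 0.3 kcal/mol of a difference compares with 2.8 kcal/mol for a reaction energy on its own: at least double; agreement between the two settings is counted; the accuracy of the harmonic treatment is a separate matter.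

For this pair the rule is off by 0.7 kcal/mol, a miss outside the 0.6 kcal/mol that covers eight pairs in ten; in electronic energy as in free energy, the lower reaction energy belongs to the ethyl member.

How often such an estimate holds was counted on some computed cases of the class; for further cases it may hold less often.

The electronic reaction energies are better taken from ωB97M-V/def2-TZVP, which on the same geometries gives +17.5 kcal/mol for the ethyl member and +19.6 kcal/mol for the 2-chlorophenyl member.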